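`COB(OC)[C@@H:6]1[CH:7]=[CH:3][CH2:4]1`

C6-C4 has to break, and no bond forms between atoms that start apart. C6-C7 rises to a double bond, C3-C4 rises to a double bond, and C7-C3 drops to a single bond. That is the full list of changes. Now the molecule itself: `COB(OC)[C@@H:6]1[CH:7]=[CH:3][CH2:4]1` is a four-membered carbon ring, with a boron on one ring carbon and two methoxy groups on that boron. The boron stands on C6, one end of the breaking bond. The other end, C4, is the ring's methylene carbon and carries no group. C7 and C3 are the two ring carbons joined by the drawn double bond, with one hydrogen on each. No atom leaves and none arrives, so reactant and product are isomers and this is one molecule rearranging. The chain that comes out runs C6, C7, C3, C4, with the boron on C6 and a methylene end at C4.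

Here is the fork. The bond list is identical on both paths, and what differs is the name of the alkene at C6-C7. The Z-alkene path is `COB(OC)[C@@H:6]1[CH:7]=[CH:3][CH2:4]1>>COB(OC)/[CH:6]=[CH:7]\[CH:3]=[CH2:4]`, ending in `C=C/C=C\B(OC)OC`. The E-alkene path is `COB(OC)[C@@H:6]1[CH:7]=[CH:3][CH2:4]1>>COB(OC)/[CH:6]=[CH:7]/[CH:3]=[CH2:4]`, ending in `[CH2:4]=[CH:3]/[CH:7]=[CH:6]/B(OC)OC`. Questions to keep open: how far has C6-C4 gone at each transition state? How high is each barrier from the shared reactant? Which path is favoured, and by what gap? Where do the two products lie relative to the reactant? Does the gap look the same at the level used for the geometries?

Start with the breaking bond, and fix the measure for it: the bond orders are of Wiberg's kind, in the IAO basis, at B3LYP-D3(BJ)/def2-SVP. Taking the Z-alkene path to its saddle point, C6-C4 has covered 46% of the way to its product bond order at the Z-alkene transition state. Same question on the E-alkene path: C6-C4 has covered 41% of the way to its product bond order at the E-alkene transition state. Where does that put each saddle point on the way from reactant to product? In the calculation, the transition state is central in both paths.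

Now the heights, both counted from the same structure. Convention for everything below: barriers are counted from the reactant at its lowest located minimum; unless something else is named they are given in electronic energy, in the gas phase, at ωB97M-V/def2-TZVP//B3LYP-D3(BJ)/def2-SVP. Setting the two paths side by side, from the Z-alkene path to the E-alkene path the barrier in electronic energy above the reactant at its lowest located minimum at ωB97M-V/def2-TZVP//B3LYP-D3(BJ)/def2-SVP in the gas phase goes up by 3.6 kcal/mol, from 30.4 kcal/mol to 34.0 kcal/mol. The verdict on the barriers comes straight from that comparison: the Z-alkene path is favoured over the E-alkene path, of the paths computed.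

Next, the far side of each saddle point. Both products are open chains with the same connectivity, and they differ at C6-C7 alone. Where does each end up relative to the reactant? As computed, the reaction energy in electronic energy between the separate, relaxed molecules of the two sides at ωB97M-V/def2-TZVP//B3LYP-D3(BJ)/def2-SVP in the gas phase on the E-alkene path, -13.2 kcal/mol, is lower than that on the Z-alkene path, -11.6 kcal/mol.

One check remains for my later self: the same two barriers, taken at the level used for the geometries. The barrier in electronic energy above the reactant at its lowest located minimum at B3LYP-D3(BJ)/def2-SVP in the gas phase on the E-alkene path, 31.0 kcal/mol, is higher than that on the Z-alkene path, 27.5 kcal/mol.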